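Take nothing on trust here; begin at the reactant end of the path, with `C=[C:7](N)/[N+:2]([O-:8])=[N:9]/C` as it is drawn and every bond still in its place. C7 is a vinylic carbon that carries an amino group and a methylene end. It is bonded to N2, the nitrogen with the formal positive charge. N2 holds O8, which has the formal negative charge, and N2 is doubly bonded to N9, which carries a methyl group. The product is `C=[C:7](N)[N:9](C)[N:2]=[O:8]`. There C7 sits on N9, while N2 keeps only N9 and O8 as neighbours.

What has to happen can be read from the two drawings. C7-N2 breaks. N9-C7 forms. In the drawing N2-O8 rises to a double bond, N2-N9 drops to a single bond, and the formal charges on N2 and O8 are gone. The carbon group therefore moves from one nitrogen to the neighbouring one.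

That leaves the questions that no drawing answers. Where do the atoms stand at the start of the stretch in which the bonds change, and what is the energy there? Where along that stretch does the transition state lie? How high is the barrier? Is there one stage of bond change or are there several? And what is left to happen near the product end?

Two conventions are needed to make any answer readable. On how bonding is counted, the charges are IAO charges and the bond orders are of Wiberg's kind, in the IAO basis. On energies, what follows is electronic energy at B3LYP-D3(BJ)/def2-SVP in the gas phase wherever nothing else is named, with each barrier counted from the minimum at the reactant end of the path.

Now to the start of the stretch, where the things to look at are the distance from C7 to N9 and the grip of N2 on C7. In the calculation, at 3% of the stretch of the path in which the bonds change the electronic energy at B3LYP-D3(BJ)/def2-SVP in the gas phase is 32.2 kcal/mol above the minimum at the reactant end of the path, with N9-C7 at 2.17 Å (bond order 0.03), C7-N2 at 1.52 Å (0.84).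

The next thing a sceptic wants is the position of the saddle point on this same scale. The computed path shows that the transition state lies at 33% of the stretch of the path in which the bonds change. A position on the path is one measure; the state of the bonds is another, and judged by how far the bond changes have come, the transition state is central.

How far along is each of the two bonds when its change reaches the midpoint? For the bond to N9, N9-C7 is half changed at 38% of the stretch of the path in which the bonds change. For the bond to N2, C7-N2 is half changed at 34% of that stretch.

Does the migration pause anywhere between the two nitrogens? The answer from the calculation is that along the path the bonds change in one stage.

Then the height. The top of the path corresponds to a 54.6 kcal/mol barrier in electronic energy above the minimum at the reactant end of the path at B3LYP-D3(BJ)/def2-SVP in the gas phase. One functional alone is thin evidence, and on the same geometries a second treatment yields a 52.9 kcal/mol barrier in electronic energy above the minimum at the reactant end of the path at ωB97M-V/def2-TZVP//B3LYP-D3(BJ)/def2-SVP in the gas phase.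

Past the saddle point, one check is worthwhile where C7 stands between its two nitrogens. The computed structure shows that at 50% of the stretch of the path in which the bonds change the electronic energy at B3LYP-D3(BJ)/def2-SVP in the gas phase is 40.6 kcal/mol above the minimum at the reactant end of the path, with N9-C7 at 1.64 Å (bond order 0.76), C7-N2 at 1.92 Å (0.17).

What remains is the product end, where the question is whether C7 has settled on N9 and whether anything still ties it to N2. Close to the end of the stretch, at 98% of that stretch the energy is 9.1 kcal/mol, with N9-C7 at 1.46 Å (bond order 0.95), C7-N2 at 2.25 Å (0.01).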